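In the reactant `C#C[C@H:5]([CH:1]=O)[CH2:9][OH:7]` the stereocentre C5 carries three carbon groups: an ethynyl group, the aldehyde carbon C1 and the methylene carbon C9. C9 in turn bears the hydroxyl oxygen O7. The products are `C#C[CH:5]=[CH2:9]` and `O=[CH:1][OH:7]`. Setting the two sides next to each other gives the list of changes. O7-C1 forms, C5-C1 breaks, O7-C9 breaks, and C9-C5 rises to a double bond. The four atoms C1, C5, C9 and O7 close a ring of four at the saddle point, and the hydroxyl group keeps its hydrogen on both sides.

The forecaster reasoned that a four-membered arrangement with two sigma bonds breaking and one forming would give poor orbital overlap, and it expected a very costly step. The forecaster thought that the ethynyl group on C5 should stabilise radical or carbanion-like character there, and that the carbonyl group should make C1 attractive to the oxygen. These aids were expected to reduce the cost somewhat and to leave the barrier very high. The forecaster argued that the carbon-carbon bond should be weakened by both substituents, so that its cleavage would be far along at the saddle point. The oxygen was expected to remain distant from the aldehyde carbon there, with a low order for the new bond.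

The data set of Grambow, Pattanaik and Green gives the saddle point and the energies at ωB97X-D3/def2-TZVP: electronic energies in the gas phase, each side as the set optimised it, the molecules of a side together as one complex. Ours, at B3LYP-D3(BJ)/def2-SVP on the set's geometries, are the bond orders (Wiberg, IAO basis), the IAO charges and any energy named at that level. The set checked that the motion of the imaginary mode fits the bonds that change, and it reports no path followed down from the saddle point.

The geometry of the ring comes next, and the calculation gives O7-C1 at 1.56 Å and C5-C1 at 2.00 Å and O7-C9 at 1.81 Å at the transition state. For reference, the reactant has a C5-C1 distance of 1.52 Å in the reactant and an O7-C9 distance of 1.40 Å. On the forming bond: the blind forecast of 2.05 Å for O7-C1 at the transition state was 0.49 Å too long. On the breaking carbon-carbon bond: the forecast of 2.15 Å for C5-C1 was 0.15 Å too long, which counts as a hit. How far has each bond come in bond order? The calculation finds that O7-C1 has made 61% of its change in bond order, and that C5-C1 has made 60% of its change in bond order. For the carbon-oxygen bond that breaks, O7-C9 has made 54% of its change in bond order. On the two bonds at C1: the blind forecast that C5-C1 would be further along than O7-C1 at the transition state stays open: the calculation does not settle it. The bond between the two ring carbons that stay joined appears as C9-C5 with a bond order of 1.26 at the transition state. On the position of the saddle point between the two sides: this is a central transition state.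

How does the charge sit on the carbon that gives up the formyl group? The calculation gives a charge of -0.18 e on C5 in the reactant and a charge of -0.29 e on C5 at the transition state.

The energies come last. The calculation gives a barrier above the reactant that comes to 64.0 kcal/mol. On this height: the blind forecast of 60.0 kcal/mol for the barrier was 4.0 kcal/mol too low. The two sides are set apart by a 0.7 kcal/mol reaction energy. For the back reaction the calculation gives a reverse barrier of 63.3 kcal/mol above the products' complex. A second calculation, at the more reliable ωB97M-V/def2-TZVP//B3LYP-D3(BJ)/def2-SVP, gives this step a forward barrier of 59.8 kcal/mol and a reaction energy of -4.7 kcal/mol. In electronic energy the path therefore ends below its start, not above.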